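The question is which bonds change in the step `CC(C)/[CH:2]=[S+:4]/[O-:8].CC(=O)[C:3](C)=[CH2:5]>>CC(=O)[C@@:3]1(C)[O:8][S:4][C@@H:2](C(C)C)[CH2:5]1` and how high its barrier stands.

Start with the left side of the arrow. In the sulfine, C2 carries an isopropyl group and one hydrogen and is doubly bonded to S4. S4 carries O8; S4 is drawn with the positive formal charge and O8 with the negative one, so C2, S4 and O8 make a chain of three atoms with a carbon at one end and an oxygen at the other. In the other molecule, C3 carries a methyl group and an acetyl group and is doubly bonded to C5, a methylene end with two hydrogens. The acetyl group therefore sits directly on one alkene carbon, and the other alkene carbon has no substituent.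

The ends of the chain and the two alkene carbons are the atoms that can link up, and the right side of the arrow says how they pair. C2-C5 forms, which joins the carbon bearing the isopropyl group to the methylene end. O8-C3 forms, which joins the oxygen to the carbon bearing the methyl and acetyl groups. Two bonds thus form in the same step. C2-S4 drops to a single bond, and C5-C3 drops to a single bond.

The product `CC(=O)[C@:3]1(C)[CH2:5][C@H:2](C(C)C)[S:4][O:8]1` holds a ring of five atoms, read around as C3, O8, S4, C2 and C5. In it neither S4 nor O8 bears a formal charge. C3 keeps its methyl and acetyl groups, C2 keeps its isopropyl group and its hydrogen, and both are drawn as stereocentres. The acetyl carbonyl is drawn unchanged on both sides of the arrow. At the saddle point the reacting atoms form a ring of five atoms, and the shape is endo, with the acetyl carbonyl s-cis to the reacting C5-C3 double bond.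

Energies are electronic, at B3LYP-D3(BJ)/def2-SVP; the barrier is counted from the complex of the two partners; each number in a solvent rests on single points at the gas-phase geometries and is set against the gas phase; 0.5 kcal/mol or less counts as about the same. The calculation gives this step a barrier of 8.2 kcal/mol in the gas phase. With the conductor-like model, acetonitrile lowers the barrier by 0.2 kcal/mol; toluene lowers it by 0.1 kcal/mol: both count as about the same as in the gas phase. With SMD, acetonitrile lowers the barrier by 0.5 kcal/mol; toluene lowers it by 0.2 kcal/mol: both count as about the same as in the gas phase. For each solvent the two continuum models, the conductor-like one and SMD, give barriers within 0.5 kcal/mol of each other. The charges are IAO charges. The labelled atoms are C2, S4 and O8 of the sulfine and C3 and C5 of the alkene unit: at them C2-C5 and O8-C3 form, C2-S4 drops to a single bond, and C5-C3 drops to a single bond. At the transition state the labelled atoms bear 0.29 e less charge, signs aside, than at the reactant end of the path. Of every 100 steps computed alike whose labelled atoms bear over 0.10 e less charge, signs aside, at the transition state, acetonitrile in the conductor-like model lowers the barrier in 31, leaves it about the same in 35 and raises it in 34: this step is one of the 35 with about the same barrier; in SMD acetonitrile leaves this step's barrier about the same. On the same geometries the more reliable ωB97M-V/def2-TZVP gives this step a gas-phase barrier of 15.8 kcal/mol.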